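What happens to the bonds in this step, and which groups stand at the atoms that change?

The groups at the reacting atoms can be read straight off the drawing: `C/[N:7]=[C:2](\c1ccc(C(F)(F)F)cc1)[O:1][C:4](C)=O>>C[N:7]([C:2](c1ccc(C(F)(F)F)cc1)=[O:1])[C:4](C)=O`.

The step drawn here, read from left to right, is a Mumm rearrangement.

On the left, N7 carries a methyl group and is double-bonded to C2. C2 also bears O1 and a phenyl ring, and that ring has a trifluoromethyl group para to the ring carbon attached to C2. O1 is a bridging oxygen: its second partner is C4, the carbonyl carbon of an acetyl group. The reacting atoms form an open chain of four, N7, C2, O1 and C4, with N7 at one end and C4 at the other, and the drawing has no bond between those two ends.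

On the right stands an isomer of that molecule, with the same atoms joined differently. The new bond links the ends of the chain: N7-C4 forms, while O1-C4 breaks. C4 passes from O1 to N7. Between the remaining atoms of the chain, the drawing moves the double bond: C2-O1 rises to a double bond and C2-N7 drops to a single bond. O1 is now a carbonyl oxygen with C2 as its only partner. N7 now bears three carbon groups: its methyl group and two acyl groups, the acetyl group through C4 and the aryl carbonyl group through C2.

Electronic energies in the gas phase are used throughout; a reaction energy is the difference between the reactant and the product, each at its lowest located minimum; the geometries come from B3LYP-D3(BJ)/def2-SVP and stay the same at both levels. From B3LYP-D3(BJ)/def2-SVP to ωB97M-V/def2-TZVP this step's reaction energy goes from -18.4 kcal/mol to -15.6 kcal/mol, a shift of +2.8 kcal/mol. For this class (147 counted steps), the median shift is +2.3 kcal/mol, with eight of ten between +1.5 kcal/mol and +3.1 kcal/mol; this step is among those counted and lies inside that span. For a further step in this class, the reaction energy at ωB97M-V/def2-TZVP is estimated as the one at B3LYP-D3(BJ)/def2-SVP plus 2.3 kcal/mol, allowing 0.8 kcal/mol, as far as that span reaches from the median; it is the shift's spread that the margin measures: how near either level comes to the true value is another matter. Applied to this step, the rule turns -18.4 kcal/mol into -16.1 kcal/mol (plus 2.3 kcal/mol); the value computed at ωB97M-V/def2-TZVP is -15.6 kcal/mol; the difference, 0.5 kcal/mol, is inside the margin.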